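Where does the hydroxyl hydrogen of the alcohol stand at the saddle point?

I begin with the drawing: `CC1=CCCC(C)(C)[C@H]1/C=C/[C@](C)(c1ccc(C(C)(C)C)cc1)[OH:3].CC(C)[C:2](=O)[n+:9]1ccc(N2CCCC2)cc1.CC(C)[C:5](=O)[O-:4]>>CC1=CCCC(C)(C)[C@H]1/C=C/[C@](C)(c1ccc(C(C)(C)C)cc1)[O:3][C:2](=O)C(C)C.CC(C)[C:5](=O)[OH:4].c1c[n:9]ccc1N1CCCC1`

The drawing shows an acyl transfer from an acyl pyridinium ion to an alcohol, with a carboxylate taking the proton.

Now I read the left side. The substrate is a tertiary alcohol, with O3 bonded to H3. The carbon bearing O3 also carries a methyl group, a phenyl ring with a para tert-butyl group, and an alkenyl chain. That chain runs to a cyclohexene ring. The isobutyryl pyrrolidinopyridinium holds C2, a carbonyl carbon, bonded to N9, the positively charged ring nitrogen, and to an isopropyl group. A pyrrolidine ring stands on the ring carbon para to N9. The isobutyrate carries the negative charge. O4 is one of its two oxygens, and C5 is its carboxylate carbon.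

Now the right side. O3-C2 forms. C2-N9 breaks. O3-H3 breaks. H3-O4 forms. C2 keeps its carbonyl oxygen and its isopropyl group on both sides. H3 changes partner between two oxygens. The products are the isobutyrate ester of the alcohol, isobutyric acid and the neutral pyridine with its pyrrolidine ring. I commit to this reading.

That leaves open questions. How close do O3 and C2 come at the saddle point? How much of C2-N9 remains there? Does H3 stand nearer O3 or nearer O4? I take them one at a time.

The transition state has lengths of 1.94 Å for O3-C2 and 1.19 Å for H3-O4 and 1.54 Å for C2-N9 and 1.22 Å for O3-H3 in the transition structure. On the reactant side I find C2-N9 of length 1.48 Å in the path's first minimum and O3-H3 at 1.01 Å at the reactant end of the path. On the product side I find O3-C2 at 1.36 Å at the path's product end and H3-O4 at 0.98 Å in the path's last minimum.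

Distances alone are too little for me. I want the bonding too, and bond orders are Wiberg's, from GFN2-xTB. The forming bonds show an O3-C2 bond order of 0.35 at the saddle and an H3-O4 bond order of 0.45. The breaking bonds show a C2-N9 bond order of 0.81 and an O3-H3 bond order of 0.37. The carboxylate of the isobutyrate shows a C5-O4 bond order of 1.32.

Now the cost. How high is the climb? For that, gas-phase electronic energy is meant, counted from the path's first minimum; in that minimum the molecules lie together as one complex. Both geometries and energies come from OrbMol v2, a neural network potential. The potential aims to copy ωB97M-V with def2-TZVPD. Every electronic energy carries a correction from a small network taught on like steps at the potential's target DFT level. The computation gives a barrier of 5.8 kcal/mol. And where does the whole step come out? The computed step has a -15.3 kcal/mol reaction energy between the two end minima, where the products remain together as one complex. One arrangement and conformer of the partners was followed, and a lower one may exist. Zero-point energy is not part of the electronic energies, and a hydrogen moves in this step. The path ends with the pyridine off the carbon, and a shallow adduct in between cannot be ruled out at the reference level.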